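`C=[C:6]([O:8][C:9](C)=O)[C:5](N)=O`

Four atoms make up the ring in which the bonds change at the saddle point: C5, C6, O8 and C9. In the reactant `C=[C:6]([O:8][C:9](C)=O)[C:5](N)=O` three of its sides are already bonds. C5, the carbon of the amide group, is joined to C6; C6 bears O8; and O8 leads on to C9, the carbonyl carbon of the acetyl group. Only C9 and C5 are unconnected.

What must happen within this ring? The bond C9-C5 forms, while C5-C6 breaks and C9-O8 breaks. C6-O8 rises to a double bond. The acetyl carbon thus passes from oxygen to the amide carbon, which gives `C[C:9](=O)[C:5](N)=O`, and the remaining atoms leave as `C=[C:6]=[O:8]`.

Where were the structures found? The saddle point and the minima on both sides of it were optimised at B3LYP-D3(BJ)/def2-SVP in the gas phase, and every other level named below is a single point on those geometries. For the energies one convention applies: barriers are counted from the minimum at the reactant end of the path; unless something else is named they are given in electronic energy, in the gas phase, at B3LYP-D3(BJ)/def2-SVP.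

How high does the saddle point stand at the geometry's own level? The calculation finds a barrier in electronic energy above the minimum at the reactant end of the path at B3LYP-D3(BJ)/def2-SVP in the gas phase that comes to 83.0 kcal/mol. The products come with a reaction energy of 16.7 kcal/mol in electronic energy between the minima at the two ends of the path at B3LYP-D3(BJ)/def2-SVP in the gas phase.

What does the same treatment give once the dispersion term is left out? The computed value is a barrier in electronic energy above the minimum at the reactant end of the path at B3LYP/def2-SVP//B3LYP-D3(BJ)/def2-SVP in the gas phase that comes to 85.0 kcal/mol. As to the term itself, at B3LYP-D3(BJ)/def2-SVP, in electronic energy, the D3(BJ) dispersion term lowers the barrier, counted from the minimum at the reactant end of the path, by 2.1 kcal/mol. For the two ends of the path this level yields a reaction energy of 15.6 kcal/mol in electronic energy between the minima at the two ends of the path at B3LYP/def2-SVP//B3LYP-D3(BJ)/def2-SVP in the gas phase.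

What comes out at the next level, with its own basis set? The single points lead to a barrier in electronic energy above the minimum at the reactant end of the path at M06-2X/def2-TZVP//B3LYP-D3(BJ)/def2-SVP in the gas phase that comes to 87.8 kcal/mol. As a difference, set against B3LYP-D3(BJ)/def2-SVP, M06-2X/def2-TZVP//B3LYP-D3(BJ)/def2-SVP raises the barrier, counted from the minimum at the reactant end of the path, by 4.9 kcal/mol, both in electronic energy in the gas phase. Between the minima the result is a reaction energy of 18.4 kcal/mol in electronic energy between the minima at the two ends of the path at M06-2X/def2-TZVP//B3LYP-D3(BJ)/def2-SVP in the gas phase.

And the remaining level? Here the ring of C5, C6, O8 and C9 is reached with a barrier in electronic energy above the minimum at the reactant end of the path at ωB97M-V/def2-TZVP//B3LYP-D3(BJ)/def2-SVP in the gas phase that comes to 86.3 kcal/mol. The products are reached with a reaction energy of 16.9 kcal/mol in electronic energy between the minima at the two ends of the path at ωB97M-V/def2-TZVP//B3LYP-D3(BJ)/def2-SVP in the gas phase. For the barrier, set against B3LYP-D3(BJ)/def2-SVP, ωB97M-V/def2-TZVP//B3LYP-D3(BJ)/def2-SVP raises the barrier, counted from the minimum at the reactant end of the path, by 3.3 kcal/mol, both in electronic energy in the gas phase.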